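`C[C:8](=[CH2:2])[CH:3](N)[N:9](N)[CH3:1]`

Student: How far does the barrier of this hydrogen-transfer fragmentation depend on the level at which it is evaluated?

Tutor: Start with the ring of six atoms that the reacting atoms form at the saddle point: C1, H1, C2, C8, C3 and N9. You can trace it in the reactant, `C[C:8](=[CH2:2])[CH:3](N)[N:9](N)[CH3:1]`. C1 is the methyl carbon on N9, and H1 is one of its hydrogens. N9 is bonded to C3, C3 to C8, and C8 carries the methylene end C2.

Now walk round the ring and ask what each link has to do. H1-C1 breaks, and C2-H1 forms, so the hydrogen passes from the methyl group to the methylene end. C3-N9 breaks, and that cuts the molecule into two fragments. C1-N9 rises to a double bond. C8-C3 rises to a double bond. C2-C8 drops to a single bond. The products are `C[C:8]([CH3:2])=[CH:3]N` and `N[N:9]=[CH2:1]`.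

The structures tell you which bonds change; they are silent on the energy. How high is the saddle point above the reactant? What does the dispersion term do to that number? What do the other levels give? A convention comes before any energy: barriers are counted from the minimum at the reactant end of the path; unless something else is named they are given in electronic energy, in the gas phase, at B3LYP-D3(BJ)/def2-SVP. The saddle point and the minima on both sides were optimised at that level, and every other level is a single point on those structures.

For the geometry's own level the calculation finds a barrier of 37.5 kcal/mol in electronic energy above the minimum at the reactant end of the path at B3LYP-D3(BJ)/def2-SVP in the gas phase. The energy change between the ends of the path is a reaction energy in electronic energy between the minima at the two ends of the path at B3LYP-D3(BJ)/def2-SVP in the gas phase that comes to -0.9 kcal/mol.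

Now turn to the next level. The result is a barrier of 38.4 kcal/mol in electronic energy above the minimum at the reactant end of the path at B3LYP/def2-SVP//B3LYP-D3(BJ)/def2-SVP in the gas phase. Between these two levels, at B3LYP-D3(BJ)/def2-SVP, in electronic energy, the D3(BJ) dispersion term moves the barrier, counted from the minimum at the reactant end of the path, by 1.0 kcal/mol, which counts as about the same. The two ends of the path are then separated by a reaction energy in electronic energy between the minima at the two ends of the path at B3LYP/def2-SVP//B3LYP-D3(BJ)/def2-SVP in the gas phase that comes to -2.9 kcal/mol.

Next come the two levels with the other basis set, one after another. With the first of them the saddle point has a barrier of 48.1 kcal/mol in electronic energy above the minimum at the reactant end of the path at M06-2X/def2-TZVP//B3LYP-D3(BJ)/def2-SVP in the gas phase. As for the shift, set against B3LYP-D3(BJ)/def2-SVP, M06-2X/def2-TZVP//B3LYP-D3(BJ)/def2-SVP raises the barrier, counted from the minimum at the reactant end of the path, by 10.6 kcal/mol, both in electronic energy in the gas phase. Here the computed change from reactant to products is a reaction energy in electronic energy between the minima at the two ends of the path at M06-2X/def2-TZVP//B3LYP-D3(BJ)/def2-SVP in the gas phase that comes to 2.7 kcal/mol.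

The remaining level yields a barrier of 49.1 kcal/mol in electronic energy above the minimum at the reactant end of the path at ωB97M-V/def2-TZVP//B3LYP-D3(BJ)/def2-SVP in the gas phase. Alongside it stands a reaction energy in electronic energy between the minima at the two ends of the path at ωB97M-V/def2-TZVP//B3LYP-D3(BJ)/def2-SVP in the gas phase that comes to 2.5 kcal/mol. For its shift, set against B3LYP-D3(BJ)/def2-SVP, ωB97M-V/def2-TZVP//B3LYP-D3(BJ)/def2-SVP raises the barrier, counted from the minimum at the reactant end of the path, by 11.6 kcal/mol, both in electronic energy in the gas phase.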